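`C[CH:8](C)[S:5][S@@:6](C)=[O:4]`

Look at the ring of five atoms in which the bonds change: H8, C8, S5, S6 and O4. Here is the reaction as drawn: `C[CH:8](C)[S:5][S@@:6](C)=[O:4]>>C[C:8](C)=[S:5].C[S:6][OH:4]`. As drawn, from left to right, this step is a syn elimination of a thiosulfinate over five centres, giving a thiocarbonyl compound and a sulfenic acid.

What do you have on the left? One molecule, the thiosulfinate, with S5 and S6 joined to each other and O4 doubly bonded to S6. What do you have on the right? Two molecules: the thiocarbonyl compound is built on C8 and S5, and the sulfenic acid is built on S6 and O4 and carries H8.

Which bonds are new, and which are gone? H8-O4 is the new bond. H8-C8 breaks, and S5-S6 breaks. C8-S5 rises to a double bond. S6-O4 drops to a single bond.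

What sits at the reacting atoms? C8 carries two methyl groups and the hydrogen H8. S6 carries a methyl group and is drawn as a stereocentre on the left side.

A reaction energy here is the product side's energy less the reactant side's, taken between the separate, relaxed molecules of the two sides; in this class one molecule becomes two; geometries, harmonic frequencies and energies are all computed at B3LYP-D3(BJ)/def2-SVP in the gas phase. The correction of this step is -2.8 kcal/mol: its reaction energy is 11.3 kcal/mol in electronic energy and 8.5 kcal/mol with zero-point energy. Every vibration keeps some energy even at absolute zero, its zero-point energy; where one molecule splits, some of its vibrations turn into translation and rotation of the two parts, which takes from the product side's zero-point energy. Whatever the class, over 8,144 computed steps in which one molecule becomes two, the largest with 24 non-hydrogen atoms, the median of the corrections is -3.8 kcal/mol and four in five fall between -5.0 kcal/mol and -2.4 kcal/mol; a step of an unknown class can go by this: take 3.8 kcal/mol off its electronic reaction energy, give or take 1.4 kcal/mol. Within the class, over 83 counted steps, the correction has its median at -2.5 kcal/mol; -2.8 kcal/mol to -2.0 kcal/mol holds four of five; this step's own correction lies at the lower end of that range. The reaction energy with zero-point energy of a further step of this class is estimated by its electronic reaction energy less 2.5 kcal/mol, the margin being 0.5 kcal/mol, that range's farthest reach from its median; both margins are on the correction between the two kinds of energy, neither on the level's own error. The coarser rule, worked on this step, gives 7.5 kcal/mol where the calculation has 8.5 kcal/mol: 1.0 kcal/mol apart, inside the coarser rule's margin of 1.4 kcal/mol. With the class's median instead, 11.3 kcal/mol less 2.5 kcal/mol makes 8.8 kcal/mol, 0.3 kcal/mol away from the computed 8.5 kcal/mol, inside the class's margin of 0.5 kcal/mol; the nearer estimate is the class's.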